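Question: how does the methyl shift `[H]/[N:8]=[N+:5](\[CH2-:4])[CH3:1]>>[H]/[N:8]=[N:5]\[CH2:4][CH3:1]` run, and how did a forecast made from the structures alone compare with the calculation, item by item?

The forecaster could see the two drawn structures, the list of bonds that change, the level and the medium. It could see no energy, no length and no bond order. In the reactant `[H]/[N:8]=[N+:5](\[CH2-:4])[CH3:1]` the negatively charged methylene carbon C4 and the positively charged nitrogen N5 are neighbours, and the methyl carbon C1 sits on N5. In the product `[H]/[N:8]=[N:5]\[CH2:4][CH3:1]` the formal charges are gone and C1 sits on C4. So C4-C1 forms and C1-N5 breaks, and C1, C4 and N5 make up a ring of three atoms at the transition state, with N8 outside it.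

The forecaster reasoned that removing two adjacent formal charges should make the step clearly downhill. It argued that a saturated carbon bridging two partners at once would be electronically awkward, so that a barrier should remain. The forecaster mistakenly thought that N8 could share the positive charge and take up the lone pair developing on N5, which should ease the climb; in fact N8 shares the reactant's negative charge with C4, and the new lone pair stays on N5. It reasoned that the carbanion should attack the migrating carbon readily, and that this should make the transition state early. The forecaster therefore pictured a breaking bond stretched but still intact, and it expected the new bond to be still long.

Now the geometry. The methyl group starts with a C1-N5 distance of 1.48 Å at the reactant end of the path. At the saddle point the optimised structure has a C1-N5 distance of 1.94 Å at the transition state. On this breaking bond: the forecast of 1.95 Å for C1-N5 was 0.01 Å too long, which counts as a hit. The other side of the three-membered ring shows a C4-C1 distance of 2.17 Å, on its way to a C4-C1 distance of 1.53 Å at the product end of the path. The blind forecast of 2.15 Å for C4-C1 at the transition state was 0.02 Å too short, which counts as a hit.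

How far have the bonds come at this point? For what follows, bond orders are Wiberg bond orders in the IAO basis and charges are IAO charges, at B3LYP-D3(BJ)/def2-SVP. The migrating carbon carries a bond order of 0.42 for C4-C1 at the transition state and a bond order of 0.43 for C1-N5. By these orders, C4-C1 stands at 41% of its change in bond order, and C1-N5 stands at 56% of its change in bond order. Over both, the two forming and breaking bonds have made 49% of their change in bond order on average. The two neighbouring bonds stand at a bond order of 1.36 for C4-N5 and a bond order of 1.64 for N5-N8. Along the whole way, the path runs in one stage. As to where the saddle point lies, the blind forecast that the transition state would be early does not hold: the saddle point is central.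

Last the energies, for which the level is ωB97M-V/def2-TZVP//B3LYP-D3(BJ)/def2-SVP in the gas phase and the energies are given in electronic energy, unless something else is named; a barrier is counted from the minimum at the reactant end of the path. Between its two ends the step has a reaction energy in electronic energy between the minima at the two ends of the path at ωB97M-V/def2-TZVP//B3LYP-D3(BJ)/def2-SVP in the gas phase that comes to -20.1 kcal/mol. Two other functionals come before the reference value: the calculation finds a 61.6 kcal/mol barrier in electronic energy above the minimum at the reactant end of the path at B3LYP-D3(BJ)/def2-SVP in the gas phase. Next to it stands a 62.7 kcal/mol barrier in electronic energy above the minimum at the reactant end of the path at M06-2X/def2-TZVP//B3LYP-D3(BJ)/def2-SVP in the gas phase. The reference value is a 61.5 kcal/mol barrier in electronic energy above the minimum at the reactant end of the path at ωB97M-V/def2-TZVP//B3LYP-D3(BJ)/def2-SVP in the gas phase. Regarding the height of the climb, the blind forecast of 28.0 kcal/mol for the barrier in electronic energy above the minimum at the reactant end of the path at ωB97M-V/def2-TZVP//B3LYP-D3(BJ)/def2-SVP in the gas phase was 33.5 kcal/mol too low.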